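Start with the bonds that have to be made and broken, and read them off the reaction: `COC(=O)[C:6]1=[CH:9][C@H:2]2C[C@@H](SC)[C@@H:5]1[O:1][C:8]2=O>>COC(=O)[C:6]1=[CH:5][C@H](SC)C[CH:2]=[CH:9]1.O=[C:8]=[O:1]`. The step drawn here, read from left to right, is a retro-Diels-Alder loss of carbon dioxide from the bicyclic adduct of a 2-pyrone and an alkene. What do you have on the left? One molecule, built on a six-membered carbon ring. Walk round it: C2, C9, C6, C5, then the carbon with the methylthio group, then a methylene carbon that closes back to C2. C2 and C5 are the bridgeheads, and a lactone bridge of two atoms spans them: C5 carries O1, O1 is bonded to C8, and C8, which also holds a carbonyl oxygen, is bonded to C2. Which bonds are gone on the right? C2-C8 breaks and C5-O1 breaks. The bridge comes away as carbon dioxide, made up of C8, O1 and the carbonyl oxygen, and in that molecule O1-C8 rises to a double bond. And what is new in the ring? You will find no link between atoms that were apart on the left; the new features are double bonds. C2-C9 rises to a double bond, C6-C5 rises to a double bond, and C9-C6 drops to a single bond. The remaining product is a cyclohexadiene, still a six-membered ring. What sits at the reacting atoms? C6 carries the methyl ester group. C9 has one hydrogen. C5 has one hydrogen, and its ring neighbour bears the methylthio group. C2 has one hydrogen, and its ring neighbour is the methylene carbon. Both C2 and C5 are drawn as stereocentres on the left and as double-bond carbons on the right. Electronic energies in the gas phase are used throughout; a reaction energy is the difference between the separate, relaxed molecules of the two sides; both levels are run on one set of geometries, from B3LYP-D3(BJ)/def2-SVP. At M06-2X/def2-TZVP this step's reaction energy is -3.7 kcal/mol; at ωB97M-V/def2-TZVP it is -1.4 kcal/mol, a shift of +2.3 kcal/mol. Within the class, over 384 counted steps, the shift has a median of +1.8 kcal/mol, eight of ten from +1.4 kcal/mol to +2.4 kcal/mol; this step, one of those counted, lies inside that span. On a further step of the class, the class's rule gives that step's reaction energy at ωB97M-V/def2-TZVP as the one at M06-2X/def2-TZVP plus 1.8 kcal/mol, usually to within 0.6 kcal/mol, that span's farthest reach from its median; what the margin covers is the shift's spread among the counted steps, not the error of either level. On this step: -3.7 kcal/mol plus 1.8 kcal/mol gives -1.9 kcal/mol; the value computed at ωB97M-V/def2-TZVP is -1.4 kcal/mol; the difference, 0.5 kcal/mol, is inside the margin.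

How often such an estimate holds was counted on some computed cases of the class; for further cases it may hold less often.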